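`C[C@@:7]1(c2ccoc2)[CH2:5][O:4][C:6]1=O>>C[C:7](c1ccoc1)=[C:6]=O.[CH2:5]=[O:4]`

`C[C@:7]1(c2ccncc2)[CH2:5][O:4][C:6]1=O>>C[C:7](c1ccncc1)=[C:6]=O.[CH2:5]=[O:4]`

The two reactions shown share their class: either one, taken from left to right as drawn, is a [2+2] cycloreversion of a beta-lactone to a ketene and a carbonyl compound.

The single change between the two structures is the ring group on C7: a 3-furyl group in the 3-furyl member, a 4-pyridyl group in the 4-pyridyl member. On the left-hand side of each reaction stands one molecule, a beta-lactone whose four-membered ring runs from C7 through C5, O4 and C6 back to C7. In that ring C6 is the carbonyl carbon and C5 a methylene carbon, and C7 carries a methyl group and the ring group. On the right-hand side stand two molecules: a ketene, which holds C7, C6 and the carbonyl oxygen, and formaldehyde, which holds C5 and O4. In both members C7-C5 breaks and O4-C6 breaks, and the four-membered ring is gone. C7-C6 rises to a double bond, and C5-O4 rises to a double bond. The changed group sits on C7 on each side, directly on an atom whose bonds change. The ring oxygen of the 3-furyl member and the ring nitrogen of the 4-pyridyl member stand further off.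

One definition serves both members: right-hand side less left-hand side, taken between the separate, relaxed molecules of the two sides; the structures of reactants and products were optimised once, at B3LYP-D3(BJ)/def2-SVP, and their harmonic frequencies come from that level too; lower means further towards the negative; at 1.0 kcal/mol or less apart, two reaction energies are too close to call; the four reaction energies are computed at B3LYP-D3(BJ)/def2-SVP for the gas phase; each free energy is that of ideal gases at 1 atm and 298.15 K; two product molecules have more free motion than the one reactant had, and only the free energy counts that gain of entropy.

The 3-furyl member has a reaction energy of 35.7 kcal/mol in electronic energy, the 4-pyridyl member one of 33.9 kcal/mol; the difference comes to 1.8 kcal/mol, and the lower value belongs to the 4-pyridyl member.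

In free energy the reaction energy of the 3-furyl member is 18.5 kcal/mol and that of the 4-pyridyl member 16.9 kcal/mol, so that the 4-pyridyl member lies 1.6 kcal/mol lower.

The 4-pyridyl member's reaction energy less the 3-furyl member's equals the energy of an exchange on paper, in which the 4-pyridyl member's reaction runs forwards and the 3-furyl member's backwards.

As the kind of energy changes, the 3-furyl member's reaction energy shifts by -17.2 kcal/mol, the 4-pyridyl member's by -17.0 kcal/mol; the difference between the two changes by 0.2 kcal/mol, from -1.8 kcal/mol to -1.6 kcal/mol.

For 170 pairs from 138 reactions of the class, a pair's difference changes by a median of 0.6 kcal/mol, against 17.6 kcal/mol for a reaction energy alone, both as sizes; in eight pairs out of ten the change is 1.1 kcal/mol or less; a lower member is named in electronic energy in 136 pairs; in free energy that member stays lower in 124, gives way in none, and the call is too close in 12; this pair is part of that count.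

For one more pair from the class, the difference in free energy can be put equal to the one in electronic energy, a rule that is off by 1.1 kcal/mol or less eight times out of ten; the lower member stays the lower in 124 of 136 pairs that can be ranked; for a single reaction energy the median shift is 17.6 kcal/mol, two times the difference's 0.6 kcal/mol or more; what is measured is the change of the kind of energy, not the error of the harmonic treatment.

Held against that rule, this pair's difference changes by 0.2 kcal/mol, within the rule's 1.1 kcal/mol; the ranking is the same both times: the 4-pyridyl member lies lower in electronic energy and in free energy.

How often such an estimate holds was counted on some computed cases of the class; for further cases it may hold less often.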